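Look at the bonds in `O=[C:3]1[CH:2]=[CH:9][C@H:6]1c1ccoc1>>O=[C:3]=[CH:2]/[CH:9]=[CH:6]/c1ccoc1`: C3-C6 has to break, and no pair of unbonded atoms has to join. As drawn, from left to right, this step is an electrocyclic ring opening of a cyclobutenone to a vinylketene.

What do you have on the left? A four-membered ring, all carbon, with one oxygen outside it. Which atom carries that oxygen? C3, the carbonyl carbon, double-bonded to oxygen and singly bonded to C2 and C6. C2 and C9 each bear one hydrogen and share the ring's carbon-carbon double bond. C6 is a stereocentre: it bears one hydrogen and a furan ring, attached through a carbon that has no bond to the furan oxygen.

And on the right? An open chain of four carbons, with C3 at one end and C6 at the other. C3-C2 rises to a double bond, and C3, double-bonded to oxygen as well, is the central carbon of the ketene unit. C2-C9 drops to a single bond. C9-C6 rises to a double bond, drawn trans: C2 and the furan ring stand on opposite sides of it. What of the stereocentre at C6? It is gone: C6 is an alkene carbon, singly bonded to the furan ring.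

The comparison is of electronic energies in the gas phase; reaction energies are differences between the minima at the two ends of the path; one set of geometries, optimised at B3LYP-D3(BJ)/def2-SVP, serves both levels. This step's reaction energy is -7.9 kcal/mol at M06-2X/def2-TZVP and -4.9 kcal/mol at ωB97M-V/def2-TZVP; that is a shift of +3.0 kcal/mol. In this class, with 127 steps counted, the same change of level shifts the reaction energy by +2.6 kcal/mol in the median, by +2.1 kcal/mol to +3.4 kcal/mol in eight of ten; this step, one of those counted, lies inside that span. For a further step in this class, add 2.6 kcal/mol to its reaction energy at M06-2X/def2-TZVP to estimate the one at ωB97M-V/def2-TZVP, usually to within 0.8 kcal/mol, as far as that span reaches from the median; the margin tells how well the one level can stand in for the other in this class, not how accurate either is. Applied to this step, the rule turns -7.9 kcal/mol into -5.3 kcal/mol (plus 2.6 kcal/mol); the value computed at ωB97M-V/def2-TZVP is -4.9 kcal/mol, a gap of 0.4 kcal/mol, inside the margin.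

How often such an estimate holds was counted on some computed cases of the class; for further cases it may hold less often.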